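Which bonds change in `CC[N+:4](=[CH2:7])[O-:5].CO[C:3]#[CH:6]>>CC[N:4]1[CH2:7][CH:6]=[C:3](OC)[O:5]1`, and what barrier does the calculation give for this step?

C7-C6 and O5-C3 have to be made, C7-N4 drops to a single bond, and C6-C3 drops from a triple bond to a double bond. As drawn, from left to right, this step is a 1,3-dipolar cycloaddition of a nitrone to an alkyne.

The nitrone `[CH2:7]=[N+:4]([O-:5])CC` carries three of the reacting atoms: C7, N4 and O5. C7 is a methylene end, joined to N4 by a double bond. N4 bears a formal positive charge and an ethyl group as its third substituent. O5 is joined to N4 by a single bond and bears a formal negative charge. The alkyne `[CH:6]#[C:3]OC` brings the other two reacting atoms, C3 and C6. C6 is the terminal carbon and carries one hydrogen. C3 carries a methoxy group through that group's oxygen, so one end of the triple bond is substituted and the other is bare. The drawn pairing joins the methylene end of the nitrone to the hydrogen-bearing carbon of the alkyne, and the nitrone oxygen to the carbon with the methoxy group.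

The product `CC[N:4]1[CH2:7][CH:6]=[C:3](OC)[O:5]1` holds a new five-membered ring made up of N4, C7, C6, C3 and O5, with a double bond between C6 and C3. C3 now bears both the methoxy group and O5, and N4 and O5 carry no formal charge.

Gas phase, electronic energies, barriers from the separated molecules; the geometries come from B3LYP-D3(BJ)/def2-SVP. This step's barrier is 12.1 kcal/mol at M06-2X/def2-TZVP and 11.4 kcal/mol at ωB97M-V/def2-TZVP: it moves by -0.7 kcal/mol. Of its class 194 steps are computed alike: for them that move has a median of -1.2 kcal/mol, and eight of ten lie between -1.9 kcal/mol and -0.8 kcal/mol: this step lies over the upper end of that span. Add the class's median to a barrier at M06-2X/def2-TZVP: in eight of ten or more of these steps the sum lay within 0.7 kcal/mol of the barrier at ωB97M-V/def2-TZVP; on a next step of the class allow for as much. Tried on this step: 10.9 kcal/mol expected, 11.4 kcal/mol found at ωB97M-V/def2-TZVP: off by 0.5 kcal/mol, inside the allowance.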